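`Br[C:8]([CH:2]=[CH2:9])=[CH2:5].FC(F)(F)[CH:4]=[O:6]`

Notes to self: the bromodiene and trifluoroacetaldehyde. Reading the groups off the drawing, the bromine sits on C8, an inner carbon of the diene `[CH2:9]=[CH:2][C:8](=[CH2:5])Br`, and C8 is joined directly to the terminal methylene C5. The other inner carbon, C2, carries one hydrogen, and its neighbour C9 is the other terminal methylene, with hydrogens alone on it. In the aldehyde `[O:6]=[CH:4]C(F)(F)F`, C4 carries one hydrogen and the trifluoromethyl group, and O6 is the carbonyl oxygen, with nothing else on it. The trifluoromethyl group therefore stands directly on a reacting atom, and the bromine stands on C8, one atom in from the reacting end C5.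

With the atoms labelled, the whole change is `Br[C:8]([CH:2]=[CH2:9])=[CH2:5].FC(F)(F)[CH:4]=[O:6]>>FC(F)(F)[C@H:4]1[CH2:9][CH:2]=[C:8](Br)[CH2:5][O:6]1`. The aldehyde joins both ends of the diene: C9-C4 forms at one end and C5-O6 forms at the other. Two bonds form. Inside the old diene, C2-C8 rises to a double bond, C9-C2 drops to a single bond, and C8-C5 drops to a single bond. In the old carbonyl group, C4-O6 drops to a single bond. At the transition state the reacting atoms form a ring of six atoms, and its shape is endo.

The product is `FC(F)(F)[C@H:4]1[CH2:9][CH:2]=[C:8](Br)[CH2:5][O:6]1`, a ring of six members with five carbons and one oxygen. Going round it: O6, C4, C9, C2, C8, C5, and back to O6. C4 keeps its hydrogen and the trifluoromethyl group and is drawn as a stereocentre, bonded to the ring oxygen and to the methylene C9. The bromine stays on C8, which is now one end of the ring's double bond, with C2 and its hydrogen at the other end. C5 is a ring methylene between C8 and O6. The two substituted ring atoms, C4 and C8, are separated by two ring atoms on each side: O6 and C5 on one, C9 and C2 on the other.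

For this reaction's class there is a card, counted over 30 reactions that we computed ourselves; as drawn, each is a hetero-Diels-Alder reaction of a diene with a heterodienophile, and each has a path that joins its two ends; all of them pair a 2-substituted open-chain diene with an aliphatic aldehyde. A barrier counts from the separated molecules; all energies are electronic, at ωB97M-V/def2-TZVP//B3LYP-D3(BJ)/def2-SVP in the gas phase. From 19.1 kcal/mol to 29.4 kcal/mol run the middle eight tenths of the card's barriers; the median of all is 27.0 kcal/mol. The card's test on itself: each member is left out in turn and given the median of the others; the mean absolute error is 2.6 kcal/mol, and 60% of the estimates lie within two kcal/mol. The card's estimate for this reaction, made without it, comes to 27.0 kcal/mol. The barrier from the calculation itself is 18.7 kcal/mol. That lies under the lower end of the span of the card's middle eight tenths. The estimate missed by 8.3 kcal/mol, too high; that is larger than the card's mean error of 2.6 kcal/mol. At the saddle point, C9-C4: between 2.03 Å and 2.10 Å in eight of ten of the card's reactions, 2.06 Å by the card's estimate, 2.04 Å in the calculation; C5-O6: between 1.95 Å and 2.04 Å in eight of ten of the card's reactions, 2.00 Å by the card's estimate, 2.10 Å in the calculation. The saddle point is early, judged by how far the bond changes have come.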